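In `C#[C:3][CH:1](C)[OH:8].O=[C:5]=[O:9]>>C[CH:1]=[O:8].C#[C:3][C:5](=O)[OH:9]` the bonds to be made are C5-C3 and O9-H8, and the bonds to be broken are C1-C3 and O8-H8. The bonds that change in this step: a carbon-carbon bond forms, a hydrogen-oxygen bond forms, a carbon-carbon bond breaks, a hydrogen-oxygen bond breaks, a carbon-oxygen single bond becomes a double bond and a carbon-oxygen double bond becomes a single bond; the members of its class, steps that start from two molecules, drawn from a public data set and recomputed here, share this pattern. The class takes in which changing bonds share an atom and leaves out all else in a structure; in size the members go up to 10 non-hydrogen atoms.

The alcohol is a secondary propargylic alcohol: C1 bears a methyl group, one hydrogen, the hydroxyl oxygen O8 and the alkyne carbon C3. H8 is the hydroxyl hydrogen on O8. C3 is the inner carbon of a terminal alkyne, triply bonded to an unlabelled carbon that carries one hydrogen. The partner is carbon dioxide, whose central carbon C5 holds two double bonds, one to O9 and one to an unlabelled oxygen. C3 is the shared atom of C1-C3, which breaks, and C5-C3, which forms; H8 is the shared atom of O8-H8, which breaks, and O9-H8, which forms. At the saddle point the reacting atoms form a ring of six atoms: C1, C3, C5, O9, H8 and O8. The products are acetaldehyde, with C1 bearing the methyl group, its hydrogen and the new double bond to O8, and propiolic acid, with a new carboxylic acid group on the alkyne carbon C3: C5 bears C3, a carbonyl oxygen and the hydroxyl oxygen O9 with the former H8.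

The two barriers told here count from the separated molecules; in this class two molecules meet at the saddle point; all at B3LYP-D3(BJ)/def2-SVP, geometries and harmonic frequencies too, as ideal gases at 298.15 K and 1 atm each. To reach a free energy of activation the electronic barrier is corrected for zero-point energy, for thermal enthalpy and, through minus the temperature times its change, for entropy. This step's barrier is 46.4 kcal/mol in electronic energy and 55.3 kcal/mol in free energy: a correction of +8.9 kcal/mol. The entropy term alone comes to +11.0 kcal/mol: at the saddle point two molecules move as one unit, and free motion has turned into vibration. Four in five of 109 counted steps of the class show a correction from +9.4 kcal/mol to +12.7 kcal/mol, median +10.8 kcal/mol; this step's correction lies under that range. With 10.8 kcal/mol added, the electronic barrier met the barrier in free energy within 1.9 kcal/mol in at least four of five counted steps; the same serves for a further step of the class. On this step the rule predicts 57.2 kcal/mol, the calculation finds 55.3 kcal/mol, 1.9 kcal/mol away, inside the margin; the margin is the greater distance from the median to an end of the range, so a step past the end nearer the median may still fall inside it.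

How often such an estimate holds was counted on some computed cases of the class; for further cases it may hold less often.

This step's electronic barrier is better taken from ωB97M-V/def2-TZVP, which on the same geometries gives 56.5 kcal/mol.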